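Let us read the changing bonds off the drawing: `C/[C:5](O)=[C:4](/O)[CH:6](O)[CH:3]=O>>C[C:5](O)([CH:3]=O)/[C:4](O)=[CH:6]/O`. The reactant is an enediol that carries a methyl group at one alkene carbon and, at the other, a carbinol carbon holding the formyl group. The formyl group migrates across this three-carbon unit: C5-C3 forms and C6-C3 breaks, and the reacting atoms make a ring of four atoms at the transition state.

Bond by bond, the Wiberg order (IAO basis, at B3LYP-D3(BJ)/def2-SVP) at the reactant end of the path, then at the transition state, then at the product end: C5-C3 0.03, 0.47, 0.93; C6-C3 0.94, 0.48, 0.01; C6-C4 0.97, 1.17, 1.74; C4-C5 1.65, 1.15, 0.95.

The synchronicity at the transition state is 1.00: it is counted only over the bonds that form or break (C5-C3 and C6-C3), not over those that only change their order, and 1 would mean that all of them have gone through the same share of their change in bond order.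

In e, and once more in the order reactant end of the path, transition state, product end, the labelled atoms bear these IAO charges, at B3LYP-D3(BJ)/def2-SVP: C3 0.23, 0.19, 0.27; C6 0.04, -0.08, -0.04; C4 0.08, 0.23, 0.14; C5 0.19, 0.16, 0.18.

C6 is the carbinol carbon that the formyl group leaves; it keeps its hydroxyl group and its hydrogen and ends as an alkene carbon in the product as drawn. For this atom the calculation shows that among the labelled atoms C6 has become more negative by 0.12 e on the way to the transition state, more than any other.

C4 is the middle carbon of the three-carbon unit, the one with a hydroxyl group that sits between the two termini of the migration and has a bond to each of them. We see that on the way to the transition state C4 has become more positive by 0.15 e: the largest such shift among the labelled atoms.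

Added up over the changing bonds that end at one atom, the Wiberg orders at the reactant end of the path, at the transition state and at the product end come to: C6 (C6-C3 and C6-C4): 1.91, 1.65, 1.75, lowest at the transition state; C4 (C6-C4 and C4-C5): 2.62, 2.32, 2.69, lowest at the transition state.

For the passage of the formyl carbon C3 from one terminus to the other, the calculation gives a 54.9 kcal/mol barrier in electronic energy above the minimum at the reactant end of the path at ωB97M-V/def2-TZVP//B3LYP-D3(BJ)/def2-SVP in the gas phase.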